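Student: How high is the barrier for closing this four-membered ring, and how far along does the saddle point sit?

Let us begin with what the forecaster could see, and what not. It saw the two drawn structures, `[H]/N=[C:7](\[C:4](N)=[CH:1]/N)[NH:5]N` and `[H]/N=[C:7]1\[C-:4](N)[C@H:1](N)[N@@H+:5]1N`, together with the list of bonds that change. It saw no energy, no length and no bond order from the calculation.

Read the drawing as anyone can. N5 is attached to C7, C7 to C4, and C4 to C1. The one new bond is N5-C1, which forms, so a ring of four atoms closes. No hydrogen moves. In the product as drawn, N5 carries a formal positive charge and C4 a formal negative one, while the starting molecule is neutral throughout.

The forecaster reasoned that C1 would be a poor target for the lone pair on N5, since the amino group on C1 should push electron density toward that carbon. It expected the closing of so small a ring to force a bent approach. It also expected the separation of charge to be costly with nothing around the molecule to soften it. The forecaster thought that the imine at C7 would give the carbanion at C4 some support. From all this the forecaster concluded that the product should lie high above the reactant. It inferred that the transition state should be late, with N5-C1 only a stretch beyond its final length.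

Now the geometry. The calculation gives N5-C1 measuring 2.05 Å at the transition state, against N5-C1 measuring 1.59 Å at the product end of the path. The saddle point has a single imaginary frequency of 365i cm-1, and the path runs in one stage.

To judge how far the bonding has gone we need a convention: the charges are IAO charges and the bond orders are of Wiberg's kind, in the IAO basis, at B3LYP-D3(BJ)/def2-SVP. The calculation then gives N5-C1 with a bond order of 0.39 at the transition state, and N5-C1 has made 48% of its change in bond order. Beside it stand C4-C1 with a bond order of 1.06 and C7-C4 with a bond order of 1.30. For the charges the calculation gives a charge of -0.01 e on C1 at the reactant end of the path and a charge of -0.27 e on N5. At the saddle point it gives a charge of 0.14 e on C1 at the transition state and a charge of -0.20 e on N5.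

Then the energies, again with a convention: unless something else is named, an energy here is an electronic energy at ωB97M-V/def2-TZVP on geometries from B3LYP-D3(BJ)/def2-SVP in the gas phase, and a barrier is counted from the minimum at the reactant end of the path. For the climb the calculation gives a barrier of 54.3 kcal/mol in electronic energy above the minimum at the reactant end of the path at ωB97M-V/def2-TZVP//B3LYP-D3(BJ)/def2-SVP in the gas phase. For the whole step it gives a reaction energy of 43.1 kcal/mol in electronic energy between the minima at the two ends of the path at ωB97M-V/def2-TZVP//B3LYP-D3(BJ)/def2-SVP in the gas phase.

That leaves the verdicts, item by item. On the new bond: the blind forecast of 1.75 Å for N5-C1 at the transition state came out 0.30 Å too short. On the place of the saddle point along the path: the blind forecast that the transition state would be late does not hold: the saddle point is central. On the barrier: the blind forecast of 45.0 kcal/mol for the barrier in electronic energy above the minimum at the reactant end of the path at ωB97M-V/def2-TZVP//B3LYP-D3(BJ)/def2-SVP in the gas phase came out 9.3 kcal/mol too low.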